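Which bonds have to be made and broken in `COC(=O)[N:1]=[N+:8]=[N-:7].COC[CH:5]=[CH2:3]>>COC[C@@H:5]1[N:7]=[N:8][N:1](C(=O)OC)[CH2:3]1`?

As drawn, from left to right, this step is a 1,3-dipolar cycloaddition of an azide to an alkene.

Two bonds form, N1-C3 and N7-C5. Nothing breaks outright: C3-C5 drops to a single bond, and N1-N8 drops to a single bond.

What are the two molecules on the left? `COC(=O)[N:1]=[N+:8]=[N-:7]` is the azide: three nitrogens in a row, N1, N8 and N7, with a positive formal charge on N8 and a negative one on N7. N1 carries the methyl ester group through its carbonyl carbon. `[CH2:3]=[CH:5]COC` is the alkene: C3 is its methylene end, and C5 bears one hydrogen and a methoxymethyl group. The new bonds link the two ends of the azide chain to these two alkene carbons.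

What stands on the right? `COC[C@H:5]1[CH2:3][N:1](C(=O)OC)[N:8]=[N:7]1` is a single molecule with a ring of five atoms, running C5, N7, N8, N1, C3 and back to C5. The double bond of the ring lies between N7 and N8. C5 is a stereocentre of defined configuration as drawn, and the ring has no formal charge.

The geometries come from B3LYP-D3(BJ)/def2-SVP and stay the same at both levels; all energies are electronic energies in the gas phase; reaction energies are differences between the separate, relaxed molecules of the two sides.

The reaction energy of this step is -30.5 kcal/mol at M06-2X/def2-TZVP, -33.1 kcal/mol at ωB97M-V/def2-TZVP; that is a shift of -2.6 kcal/mol.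

In this class, with 636 steps counted, the same change of level shifts the reaction energy by -3.4 kcal/mol in the median, by -4.0 kcal/mol to -2.8 kcal/mol in eight of ten; among those counted, this step lies over that span.

For a further step of this class, its reaction energy at M06-2X/def2-TZVP less 3.4 kcal/mol stands for the one at ωB97M-V/def2-TZVP; 0.6 kcal/mol is the margin, as far as that span reaches from the median; it is the shift's spread that the margin measures: how near either level comes to the true value is another matter.

On this step: -30.5 kcal/mol less 3.4 kcal/mol gives -33.9 kcal/mol; the calculation at ωB97M-V/def2-TZVP has -33.1 kcal/mol, 0.8 kcal/mol away, outside the margin.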